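Read from the left, the drawing is `CC(=O)C[N:3]1CCCC1.[CH3:2][F:6]>>CC(=O)C[N+:3]1([CH3:2])CCCC1.[F-:6]`. The amine `CC(=O)C[N:3]1CCCC1` holds a five-membered ring of one nitrogen and four carbons. N3 is the nitrogen of that ring. Two of its three bonds go to ring carbons, and the third goes to a methylene group, which stands next to a carbonyl group capped by a methyl group. C2 in `[CH3:2][F:6]` bears three hydrogens and F6, and nothing else.

Which bonds change? N3-C2 forms and C2-F6 breaks. On the right N3 has four bonds to carbon and a formal positive charge, and F6 stands alone as fluoride with a formal negative charge. Two neutral molecules go in; a cation and an anion come out. As drawn, from left to right, this step is a Menshutkin reaction (an amine with an alkyl halide).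

How high is the barrier of this step? What follows is electronic energy at ωB97M-V/def2-TZVP on geometries from B3LYP-D3(BJ)/ma-def2-SVP (with p functions on hydrogen) in a conductor-like polarizable continuum model of acetonitrile wherever nothing else is named, with each barrier counted from the separated molecules; the geometries were optimised in that medium too. The calculation assigns the saddle point a barrier of 22.1 kcal/mol in electronic energy above the separated molecules at ωB97M-V/def2-TZVP//B3LYP-D3(BJ)/ma-def2-SVP (with p functions on hydrogen) in a conductor-like polarizable continuum model of acetonitrile.

Is that the only number the same saddle point can carry? Take the kinds of energy one at a time, beginning with the zero-point energy. Once it is included, the step has a barrier of 23.5 kcal/mol in electronic energy with zero-point energy above the separated molecules at ωB97M-V/def2-TZVP//B3LYP-D3(BJ)/ma-def2-SVP (with p functions on hydrogen) in a conductor-like polarizable continuum model of acetonitrile.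

What about enthalpy? The enthalpy of activation is the enthalpy of the saddle point minus that of the separated molecules: the heat taken up in reaching that point at constant pressure. For this step the computed value is a barrier of 23.0 kcal/mol in enthalpy above the separated molecules at ωB97M-V/def2-TZVP//B3LYP-D3(BJ)/ma-def2-SVP (with p functions on hydrogen) in a conductor-like polarizable continuum model of acetonitrile.

And free energy? Here the step stands at a barrier of 34.5 kcal/mol in free energy (harmonic, 1 atm) above the separated molecules at ωB97M-V/def2-TZVP//B3LYP-D3(BJ)/ma-def2-SVP (with p functions on hydrogen) in a conductor-like polarizable continuum model of acetonitrile.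

How do the low modes enter? Their separate treatment yields a barrier of 34.7 kcal/mol in free energy (low modes after Grimme, 1 atm) above the separated molecules at ωB97M-V/def2-TZVP//B3LYP-D3(BJ)/ma-def2-SVP (with p functions on hydrogen) in a conductor-like polarizable continuum model of acetonitrile.

What does the standard state do? With the harmonic modes, the change of standard state yields a barrier of 32.6 kcal/mol in free energy (harmonic, 1 M) above the separated molecules at ωB97M-V/def2-TZVP//B3LYP-D3(BJ)/ma-def2-SVP (with p functions on hydrogen) in a conductor-like polarizable continuum model of acetonitrile. With the low modes treated as above, it yields a barrier of 32.8 kcal/mol in free energy (low modes after Grimme, 1 M) above the separated molecules at ωB97M-V/def2-TZVP//B3LYP-D3(BJ)/ma-def2-SVP (with p functions on hydrogen) in a conductor-like polarizable continuum model of acetonitrile.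

What do other levels of theory give for the same structures? With the saddle point and the minima on both sides kept as optimised at B3LYP-D3(BJ)/ma-def2-SVP (with p functions on hydrogen), the barrier in electronic energy above the separated molecules in a conductor-like polarizable continuum model of acetonitrile comes to 16.2 kcal/mol at B3LYP-D3(BJ)/ma-def2-SVP (with p functions on hydrogen), 18.7 kcal/mol at B3LYP-D3(BJ)/def2-TZVP, 22.8 kcal/mol at ωB97X-D/def2-TZVP and 22.1 kcal/mol at ωB97M-V/def2-TZVP.

Where does the step lead? The path has a reaction energy in electronic energy between the minima at the two ends of the path at B3LYP-D3(BJ)/ma-def2-SVP (with p functions on hydrogen) in a conductor-like polarizable continuum model of acetonitrile that comes to -6.4 kcal/mol. The same path has a reaction energy in electronic energy between the minima at the two ends of the path at ωB97M-V/def2-TZVP//B3LYP-D3(BJ)/ma-def2-SVP (with p functions on hydrogen) in a conductor-like polarizable continuum model of acetonitrile that comes to 2.8 kcal/mol. The def2-TZVP basis has no diffuse functions, and so puts the fluoride ion too high in energy. B3LYP-D3(BJ)/ma-def2-SVP has them, and is the better guide here: it gives this step an electronic reaction energy of -6.4 kcal/mol between the two ends of the path, which is downhill, not uphill.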